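Which bonds have to be made and broken among the labelled atoms of `CC(C)C[C:3]([C:10](C)=[O:9])=[C:8]=[O:2].CO[C:4]#[CH:6]>>CO[c:4]1[c:8](=[O:2])[c:3](CC(C)C)[c:10](C)[o:9][cH:6]1`?

As drawn, from left to right, this step is a [4+2] cycloaddition of an alpha-oxoketene with an alkyne to a 4H-pyran-4-one.

Two bonds form, O9-C6 and C8-C4, and no bond breaks outright as drawn. The remaining bonds on the list keep their atoms and change in order. C10-C3 rises to a double bond. O9-C10 drops to a single bond, and so does C3-C8. C6-C4 goes from a triple bond to a double bond. C8-O2 is drawn as a double bond on both sides.

What does the ketene bring to the reacting atoms? Its structure is `CC(C)C[C:3]([C:10](C)=[O:9])=[C:8]=[O:2]`. C8 is the ketene carbon, double-bonded to O2 on one side and to C3 on the other. C3 bears two groups: an isobutyl group and C10. C10 is the carbonyl carbon of an acetyl group: it bears a methyl group and is double-bonded to O9. The atoms O9, C10, C3 and C8 therefore form an unbroken chain, and its two ends, O9 and C8, are the atoms that take up the new bonds.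

What does the alkyne bring? Its structure is `CO[C:4]#[CH:6]`. Its triple bond joins C4 and C6. C4 bears a methoxy group through oxygen, and C6 bears a hydrogen atom.

Which end of the alkyne meets which end of the chain? C8 bonds to C4, the carbon with the methoxy group, and O9 bonds to C6, the carbon with the hydrogen atom.

What does the product look like? Its structure is `CO[c:4]1[c:8](=[O:2])[c:3](CC(C)C)[c:10](C)[o:9][cH:6]1`. This molecule has a six-membered ring with one oxygen atom in it.

Which groups stand where on that ring? Going round from the ring oxygen O9, the path runs to C6, which keeps its hydrogen atom, and then to C4, which keeps its methoxy group. Next comes C8, which carries O2 as a ring carbonyl. Then comes C3, which keeps its isobutyl group, and then C10, which keeps its methyl group and closes the circuit at O9.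

How far a bond has come means the share that it has made of its change in Wiberg bond order between the path's two ends; energies are electronic, at B3LYP-D3(BJ)/def2-SVP, in the gas phase, counted from the complex of the two partners. The step has a barrier of 23.1 kcal/mol and a reaction energy of -65.1 kcal/mol. At the saddle point O9-C6 measures 2.18 Å (bond order 0.21) and C8-C4 measures 2.07 Å (bond order 0.32). 25%: so far, on the mean, the two forming bonds have come at the saddle point; over 102 steps of the class, computed alike, the median is 24%, and the middle eight tenths run from 15% to 27%: this step lies inside that span. These steps split at their median reaction energy, -58.8 kcal/mol: the more downhill half has its saddle points at a median of 21%, the other half at 26%: in this class the bonds have come less far at the saddle points of the more downhill steps; this step is of the more downhill half. Beside two other classes computed alike, from the most downhill on, each with its median reaction energy and the median of how far the bonds have come at its saddle points: this step's class, 102 steps: -58.8 kcal/mol, 24%; a 1,3-dipolar cycloaddition of a diazo compound to an alkene, 674 steps: -23.3 kcal/mol, 34%; an azide-tetrazole ring closure, 383 steps: +0.9 kcal/mol, 36%. In 0 of every 100 steps of this step's class the bond that stands in O9-C6's place is further along at the saddle point than the one in C8-C4's, in 81 the other way round; in 19 the two are level or no call can be made; for this step no call can be made. On a next step of this step's class allow for 9 points to either side of the class's median: eight of ten or more of its steps lie within that; less far the more downhill that next step is. At the more reliable ωB97M-V/def2-TZVP the median reaction energy for the 1,3-dipolar cycloaddition of a diazo compound to an alkene would be about -31 kcal/mol in place of -23.3 kcal/mol. At ωB97M-V/def2-TZVP the median reaction energy for the azide-tetrazole ring closure would be about -5 kcal/mol in place of +0.9 kcal/mol, so over half of the steps counted for it are downhill, not uphill.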